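`C[Se:8]C.Clc1ccc([C:4](=[O:2])[O:6][OH:3])cc1`

Look first at what you can read off the drawing. Se8 carries two methyl groups and nothing else. In the partner, O3 bears H3 and is joined to O6. O6 sits on C4, and C4 also carries the doubly bonded O2 and a chlorophenyl ring. Here is the step as drawn, so that you can check each label: `C[Se:8]C.Clc1ccc([C:4](=[O:2])[O:6][OH:3])cc1>>C[Se:8](C)=[O:3].Clc1ccc([C:4]([OH:2])=[O:6])cc1`. As drawn, from left to right, this step is an oxidation of a selenide to the selenoxide by a peracid.

What has to change? Se8-O3 forms and H3-O2 forms, while O3-H3 and O3-O6 break. So H3 moves from O3 to O2, and O3 moves from O6 to Se8. C4 stays bonded to both O2 and O6, and in the drawing these two swap roles: O6 ends up as the doubly bonded oxygen, and O2 carries the former H3.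

What would you predict from these structures alone? One would expect Se8 to act as the nucleophile and O3 to be the electrophilic site. The forecaster reasoned that the energy should go into forming the selenium-oxygen bond and lengthening the oxygen-oxygen bond. The forecaster judged the proton shift from O3 to O2 to be a cheap follow-up. The forecaster thought that shift should come once O3 had become oxide-like and strongly basic, but that premise is mistaken: it is O2 that becomes basic and takes the proton, while O3-H3 becomes more acidic. On the forecaster's reasoning, H3 should still rest on O3 while Se8-O3 is well on its way, and the proton should hop afterward. The forecaster pictured two stages through a single saddle point, with the heavy atoms moving first and the proton second. The forecaster reasoned that a strongly nucleophilic selenide and a strongly exothermic reaction should give an early transition state and a low barrier.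

Now follow the atoms along the path. What follows is electronic energy at B3LYP-D3(BJ)/def2-SVP in the gas phase wherever nothing else is named, with each barrier counted from the complex of the two partners. By bond order is meant the Wiberg bond order in the IAO basis, by charge the IAO charge. Keep your eye on Se8-O3 and O3-O6: at 25% of the stretch of the path in which the bonds change the electronic energy at B3LYP-D3(BJ)/def2-SVP in the gas phase is 9.2 kcal/mol above the complex of the two partners, with Se8-O3 at 2.38 Å (bond order 0.32), H3-O2 at 1.75 Å (0.11), O3-H3 at 0.99 Å (0.75), O3-O6 at 1.69 Å (0.65).

Where does the transition state lie? The transition state comes at 31% of the stretch of the path in which the bonds change. The blind forecast that the transition state would be early holds: the four forming and breaking bonds have made 21% of their change in bond order at the transition state, on average: by that measure (under 40% early, over 60% late) it is early; where it lies on the way, in per cent of the stretch, is another measure.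

How high is the climb to the transition state? The calculation gives a barrier in electronic energy above the complex of the two partners at ωB97M-V/def2-TZVP//B3LYP-D3(BJ)/def2-SVP in the gas phase that comes to 16.5 kcal/mol. Beside it stands a barrier in electronic energy above the complex of the two partners at B3LYP-D3(BJ)/def2-SVP in the gas phase that comes to 9.3 kcal/mol. The blind forecast of 11.0 kcal/mol for the barrier in electronic energy above the complex of the two partners at B3LYP-D3(BJ)/def2-SVP in the gas phase was 1.7 kcal/mol too high, which counts as a hit.

Do the bonds change together or one after the other? The blind forecast that Se8-O3 would change before O3-H3 along the path holds: along the path O3-H3 lags behind Se8-O3. Which bonds move as a pair? Along the path H3-O2 and O3-H3 change together. On the shape of the path, the blind forecast that the path would run in two stages does not hold: the path has a single stage.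

Now look at O3-H3 and H3-O2, the two bonds at H3: at 100% of the stretch of the path in which the bonds change the electronic energy at B3LYP-D3(BJ)/def2-SVP in the gas phase is 13.0 kcal/mol below the complex of the two partners, with Se8-O3 at 1.76 Å (bond order 1.05), H3-O2 at 1.12 Å (0.59), O3-H3 at 1.45 Å (0.27), O3-O6 at 2.34 Å (0.03). The point at 100% of that stretch is not the path's end: its energy stands 28.8 kcal/mol above the minimum at the product end of the path. The step comes with a reaction energy of -41.8 kcal/mol in electronic energy between the minima at the two ends of the path at B3LYP-D3(BJ)/def2-SVP in the gas phase.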